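The bonds to be made in `C/[N+:2]([CH2-:9])=[CH:3]\[C:5](C)=O.C[C:6]#[CH:7]>>C[N:2]1[CH2:9][CH:7]=[C:6](C)[C@H:3]1[C:5](C)=O` are C3-C6 and C9-C7.

As drawn, from left to right, this step is a 1,3-dipolar cycloaddition of an azomethine ylide to an alkyne.

What are the two molecules? The azomethine ylide `[CH2-:9]/[N+:2](C)=[CH:3]/[C:5](C)=O` is a chain of three atoms, C9, N2 and C3, with N2 in the middle. N2 carries a methyl group and a formal positive charge; it is joined to C3 by a double bond and to C9 by a single bond. C9 is a methylene end with a formal negative charge. The alkyne `[CH:7]#[C:6]C` has its triple bond between C6 and C7.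

What sits at the four reacting atoms? C3 bears one hydrogen and an acetyl group, whose carbonyl carbon is C5. C9 bears two hydrogens. C6 bears a methyl group, and C7, the terminal carbon of the alkyne, bears one hydrogen.

Which end meets which? C3, the end with the acetyl group, bonds to C6, the alkyne carbon with the methyl group. C9, the methylene end, bonds to C7, the alkyne carbon with the hydrogen.

What becomes of the multiple bonds already present? C6-C7 drops from a triple to a double bond. The carbon-nitrogen double bond of the ylide becomes a single bond, and the formal charges on N2 and C9 are gone.

What is new in the product? In `C[C:5](=O)[C@@H:3]1[C:6](C)=[CH:7][CH2:9][N:2]1C` the two new bonds close a five-membered ring of N2, C3, C6, C7 and C9. N2 is now a neutral ring nitrogen with its methyl group, and C3 is a stereocentre that bears the acetyl group and one hydrogen.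

The geometries come from B3LYP-D3(BJ)/def2-SVP; the barriers, electronic energies in the gas phase, count from the separated molecules. Between B3LYP/def2-SVP and B3LYP-D3(BJ)/def2-SVP this step's barrier moves by -7.8 kcal/mol: from 10.7 kcal/mol to 2.9 kcal/mol. The 49 steps of its class computed alike show -7.8 kcal/mol in the median for that change, eight of ten between -9.4 kcal/mol and -6.9 kcal/mol: this step lies inside that span. For a next step of this class computed alike: add the class's median to the barrier at B3LYP/def2-SVP and allow for 1.6 kcal/mol: so near the sum came to the barrier at B3LYP-D3(BJ)/def2-SVP in eight of ten or more of these steps. Held against this step: the sum, 2.9 kcal/mol, lies 0.0 kcal/mol from the barrier at B3LYP-D3(BJ)/def2-SVP, 2.9 kcal/mol: inside the allowance.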